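In `C/[N:9]=[C:1](\C(F)(F)F)[O:5][c:2]1ccc(-c2ccco2)cc1>>C[N:9]([C:1](C(F)(F)F)=[O:5])[c:2]1ccc(-c2ccco2)cc1`, C2-N9 forms and C2-O5 breaks. These are the only two bonds that appear or vanish as drawn, and both sit on one carbon, C2, the ring atom through which the aryl group is attached. That aryl group is a benzene ring with a furan ring on the position opposite its point of attachment, and it crosses from oxygen to nitrogen intact.

Read the left side atom by atom. N9 carries a methyl group and is double-bonded to C1. C1 also carries a trifluoromethyl group and O5, and O5 links C1 to C2. On the right side, N9 carries the methyl group, C1 and C2, while O5 stands on C1 alone. Two further bonds therefore change their order: O5-C1 rises to a double bond and C1-N9 drops to a single bond.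

The change is a shift along a three-atom chain. N9, C1 and O5 stay connected in that sequence in both structures, and the aryl group stands at the O5 end on the left and at the N9 end on the right. C1 has three neighbours on both sides. No hydrogen moves, and neither drawn structure has a formal charge, so reactant and product are neutral isomers. How high is the saddle point on the path between them?

Each number in a solvent rests on single points at the gas-phase geometries, in electronic energy at B3LYP-D3(BJ)/def2-SVP, and is set against the gas phase; the barrier is counted from the minimum at the reactant end of the path; up to 0.5 kcal/mol counts as about the same. The calculation finds a barrier of 43.6 kcal/mol in the gas phase. The furan ring stands on the benzene ring in both structures as drawn. In the conductor-like model acetonitrile lowers the barrier by 1.0 kcal/mol and toluene lowers it by 0.5 kcal/mol: the second counts as about the same as in the gas phase. N9 bears the methyl group in both structures. In SMD acetonitrile lowers the barrier by 1.3 kcal/mol and toluene lowers it by 1.0 kcal/mol. Which of the two continuum models is used, the conductor-like one or SMD, moves the barrier by no more than 0.5 kcal/mol for either solvent. Charges are IAO charges. The labelled atoms are the aryl carbon C2, the oxygen O5, the nitrogen N9 and the carbon C1 that bears the trifluoromethyl group; at them C2-N9 forms, C2-O5 breaks, O5-C1 rises to a double bond and C1-N9 drops to a single bond. The labelled atoms bear 0.11 e more charge, whatever its sign, at the transition state than at the reactant end of the path. In every 100 steps computed alike whose labelled atoms bear over 0.10 e more charge, signs aside, at the transition state, acetonitrile in the conductor-like model lowers the barrier in 62, raises it in 17 and leaves it about the same in 21: this step belongs to the 62 with the lower barrier; in SMD acetonitrile lowers this step's barrier.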